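`CC(=O)[N-:9]/[N+:1](C)=[N:5]/C(F)F.FC(F)[C:6]#[CH:8]`

The bonds to settle are N5-C8 and N9-C6, both new on the product side, in this reaction: `CC(=O)[N-:9]/[N+:1](C)=[N:5]/C(F)F.FC(F)[C:6]#[CH:8]>>CC(=O)[N:9]1[N:1](C)[N:5](C(F)F)[CH:8]=[C:6]1C(F)F`. The step drawn here, read from left to right, is a 1,3-dipolar cycloaddition of an azimine to an alkyne.

The azimine is an open chain of three nitrogens, N9, N1 and N5. N9 carries the negative charge and an acetyl group. N1, in the middle of the chain, carries the positive charge and a methyl group, and a double bond joins it to N5. N5 carries a difluoromethyl group. The alkyne is a small molecule with three carbons: C8 is the terminal alkyne carbon with its one hydrogen, and C6 is the inner alkyne carbon, which carries a second difluoromethyl group.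

The product is one neutral molecule built on a five-membered ring of three nitrogens and two carbons, running N9, N1, N5, C8, C6 and back to N9. The new bond N5-C8 joins the nitrogen with the difluoromethyl group to the carbon with the hydrogen. The new bond N9-C6 joins the nitrogen with the acetyl group to the carbon with the second difluoromethyl group. The two difluoromethyl groups stand on N5 and C6, with C8 between them in the ring. No atom leaves its partner in this step, and no pair of bonded atoms comes apart. N5-N1 drops to a single bond. C8-C6 is a triple bond on the left and a double bond in the ring. Both formal charges of the left side are gone on the right.

Only the level of the energy changes: the geometries are those of B3LYP-D3(BJ)/def2-SVP; the comparison is of electronic energies in the gas phase; reaction energies are differences between the separate, relaxed molecules of the two sides. For this step the calculation gives a reaction energy of -64.2 kcal/mol at B3LYP/def2-SVP and of -72.1 kcal/mol at B3LYP-D3(BJ)/def2-SVP: the reaction energy shifts by -7.9 kcal/mol. In this class, with 413 steps counted, the median shift is -8.1 kcal/mol, with eight of ten between -9.8 kcal/mol and -6.8 kcal/mol; this step, one of those counted, lies inside that span. For a further step of this class, its reaction energy at B3LYP/def2-SVP less 8.1 kcal/mol stands for the one at B3LYP-D3(BJ)/def2-SVP; the margin is 1.7 kcal/mol, that span's farthest reach from its median; it is the shift's spread that the margin measures: how near either level comes to the true value is another matter. On this step: -64.2 kcal/mol less 8.1 kcal/mol gives -72.3 kcal/mol; the value computed at B3LYP-D3(BJ)/def2-SVP is -72.1 kcal/mol, 0.2 kcal/mol away, inside the margin.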